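Which bonds have to be made and broken in `COc1cccc([C:4]2=[C:6](C#N)[C@H:3]3O[C@@H:2]2[CH:5]=[CH:8]3)c1>>COc1cccc(-[c:4]2[c:6](C#N)[cH:3]o[cH:2]2)c1.[CH:8]#[CH:5]`?

The step drawn here, read from left to right, is a retro-Diels-Alder loss of an alkyne from a 7-oxanorbornadiene to a furan.

Two bonds have to break, C3-C8 and C2-C5, and no bond forms between atoms that start apart. What is new on the product side lies along connections already drawn on the left. The left side is one molecule, a bicycle with C2 and C3 as its bridgehead carbons. Three bridges span these two atoms: a single oxygen atom, the two-carbon unit C4-C6, and the two-carbon unit C5-C8. Each of the last two bridges is drawn as an alkene. The breaking bonds C3-C8 and C2-C5 are the two links that tie the C5-C8 unit to the bridgeheads.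

At the reacting atoms, C4 bears a phenyl ring with a methoxy group meta to the point of attachment, and C6 bears the cyano group. C2, C3, C5 and C8 each bear one hydrogen.

The right side is two molecules. One is the substituted furan, a five-membered ring made of the oxygen atom with C2, C4, C6 and C3. In that ring, C3-C6 rises to a double bond, C4-C2 rises to a double bond, and C6-C4 drops to a single bond. The other molecule is ethyne, made of C5 and C8, and the C5-C8 link, double on the left, is drawn triple on the right.

In this class one molecule becomes two; everything here is at B3LYP-D3(BJ)/def2-SVP in the gas phase, the geometries and harmonic frequencies too; both reaction energies are differences between the separate, relaxed molecules of the two sides, product side less reactant side; each species counts as an ideal gas at 1 atm, 298.15 K. In electronic energy the reaction energy is 19.9 kcal/mol, in free energy 4.7 kcal/mol: this step's correction comes to -15.2 kcal/mol. One molecule ends as two, so vibration has turned into free motion: the entropy term alone comes to -12.5 kcal/mol; the rest of the correction, -2.7 kcal/mol, is zero-point energy and thermal enthalpy. Over all 8,144 computed steps in which one molecule becomes two, whatever their class, none larger than 24 non-hydrogen atoms, around a median of -15.1 kcal/mol, four in five of the corrections lie from -17.1 kcal/mol to -13.3 kcal/mol; so a step of no known class is estimated by its electronic reaction energy less 15.1 kcal/mol, with 2.0 kcal/mol as the margin. That margin comes from the steps counted, most of which lose a small molecule, and does not hold for every class: many steps that split a molecule take off about 18 kcal/mol. Within the class, over 242 counted steps, the correction has its median at -15.6 kcal/mol; -17.3 kcal/mol to -14.8 kcal/mol holds four of five; this step lies inside that range. To estimate the reaction energy in free energy of a further step of this class, take 15.6 kcal/mol off its electronic reaction energy and allow 1.7 kcal/mol (how far that range reaches from its median); what the margin covers is the correction's spread, not the error of a reaction energy. On this step, by the count of molecules alone, 19.9 kcal/mol less 15.1 kcal/mol gives 4.8 kcal/mol, 0.1 kcal/mol from the computed 4.7 kcal/mol: inside the count's margin of 2.0 kcal/mol. Worked with the class's median, 19.9 kcal/mol less 15.6 kcal/mol comes to 4.3 kcal/mol, 0.4 kcal/mol from the computed 4.7 kcal/mol, inside the class's margin of 1.7 kcal/mol; of the two the rule by the count of molecules lands nearer.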